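How far does the barrier of this exchange of two oxygen groups between neighbouring carbons depend on the kind of calculation, and what is to be allowed for on a next step of the same sort? Hydroxyl groups and a hydroperoxy group sit on the two neighbouring reacting carbons of the reaction as drawn, `C[C@H:9]([OH:3])[C:8](O)(O)[O:2]O>>C[C@@H:9]([O:2]O)[C:8](O)(O)[OH:3]`. This step is classed by the bonds that change in it: two carbon-oxygen bonds form and two carbon-oxygen bonds break; the other members are steps that start from one molecule, taken from two public data sets and computed anew, that share this pattern. The class takes in which changing bonds share an atom and leaves out all else in a structure; in size the members go up to 9 non-hydrogen atoms. The reactant is an uncharged open chain of three carbons. C9, the middle carbon and a stereocentre as drawn, carries a methyl group, one hydrogen and the hydroxyl oxygen O3. C8, the end carbon of the chain and the direct neighbour of C9, carries two hydroxyl groups and O2, the inner oxygen of the hydroperoxy group; O2 is joined to a further oxygen, which ends in hydrogen. In the step, C8-O2 breaks and C9-O3 breaks, while C8-O3 forms and C9-O2 forms. At the saddle point, C8, O2, C9 and O3 make up a ring of four atoms. In the product, C9 bears the hydroperoxy group through O2 and is drawn with the opposite configuration, and C8 bears three hydroxyl groups, with O3 among them. Barriers from the minimum at the reactant end of the path, in electronic energy, in the gas phase, on geometries optimised at B3LYP-D3(BJ)/def2-SVP. 67.1 kcal/mol at B3LYP/def2-SVP, 66.5 kcal/mol at B3LYP-D3(BJ)/def2-SVP: this step's barrier moves by -0.6 kcal/mol between the two. Eight of ten of the 127 steps of its class computed alike show a move between -0.6 kcal/mol and 0.0 kcal/mol, with a median of -0.3 kcal/mol: this step lies at the lower edge of that span. A small median move, -0.3 kcal/mol: the allowance is what to mind; the barrier at B3LYP-D3(BJ)/def2-SVP of a next step computed alike is estimated by its barrier at B3LYP/def2-SVP with the class's median added, give or take 0.3 kcal/mol: the sum lay that near in eight of ten or more of the steps counted. With nothing added this step's barriers at B3LYP/def2-SVP and at B3LYP-D3(BJ)/def2-SVP lie 0.6 kcal/mol apart; with the median added the sum reads 66.8 kcal/mol and misses by 0.3 kcal/mol: within the allowance. This step belongs to the 127 steps counted.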